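Let us start with what stands on the board. The reactant `CC1N[NH:7][CH:6]1[CH:3]=[C:4]=[O:1]` has a four-membered ring that holds two nitrogen atoms, both bearing hydrogen, and two carbon atoms. One ring carbon carries a methyl group. The other is C6, and it is joined to N7 inside the ring and to C3 outside it. C3 opens a ketene group: C3 is doubly bonded to C4, and C4 is doubly bonded to O1. The product `CC1N[NH:7][C:4](=[O:1])[CH:3]=[CH:6]1` is a six-membered ring in which N7 sits beside a carbonyl carbon.

Now the bonds. N7-C4 forms. N7-C6 breaks. C4-C3 drops to a single bond. C3-C6 rises to a double bond. The reacting atoms N7, C6, C3 and C4 make a ring of four atoms at the transition state, so the nitrogen moves from one end of a three-carbon chain to the other.

What would one say from the drawing alone? The forecaster reasoned that C4 is electrophilic and that the lone pair on N7 lies close to it. It therefore expected N7-C4 to start changing before N7-C6. The forecaster pictured a nitrogen that would for a while be attached to both carbons, and it expected the old bond to stretch only once the new one had real character. The path should then run in two stages over a single transition state. The forecaster thought that the transition state should lie midway. On the height, the forecaster argued that a shift of this kind would be costly, but that the ketene carbon and the small ring should bring the cost down.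

Before we walk the path we fix our conventions: energies are given in electronic energy at B3LYP-D3(BJ)/def2-SVP in the gas phase, unless something else is named, and a barrier is counted from the minimum at the reactant end of the path. Also, by bond order is meant the Wiberg bond order in the IAO basis.

We begin at the reactant end and look at the two bonds to N7. The calculation gives that at 1% of the stretch of the path in which the bonds change the electronic energy at B3LYP-D3(BJ)/def2-SVP in the gas phase is 4.6 kcal/mol above the minimum at the reactant end of the path, with N7-C4 at 2.26 Å (bond order 0.12), N7-C6 at 1.50 Å (0.97).

Next we ask where the top of the path lies and how high it is. The calculation gives a 26.0 kcal/mol barrier in electronic energy above the minimum at the reactant end of the path at B3LYP-D3(BJ)/def2-SVP in the gas phase. Beside it stands a 30.5 kcal/mol barrier in electronic energy above the minimum at the reactant end of the path at ωB97M-V/def2-TZVP//B3LYP-D3(BJ)/def2-SVP in the gas phase. On the height: the blind forecast of 30.0 kcal/mol for the barrier in electronic energy above the minimum at the reactant end of the path at B3LYP-D3(BJ)/def2-SVP in the gas phase came out 4.0 kcal/mol too high. According to the calculation, the transition state comes at 53% of the stretch of the path in which the bonds change. On the position: the blind forecast that the transition state would be central holds: judged by how far the bond changes have come, the transition state is central.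

How do the two bonds to N7 share the stretch? In the calculation N7-C4 is half changed at 36% of the stretch of the path in which the bonds change, and N7-C6 is half changed at 56% of that stretch. On the sequence: the blind forecast that N7-C4 would change before N7-C6 along the path has the numbers leaning in its favour: they put N7-C4 ahead, though not by enough on every measure for a firm call. On the shape of the path: the forecast that the path would run in two stages does not hold: along the path the bonds change in one stage.

What remains is the product end, where we look once again at N7 and its two carbon neighbours. The calculation gives that at 100% of the stretch of the path in which the bonds change the electronic energy at B3LYP-D3(BJ)/def2-SVP in the gas phase is -29.8 kcal/mol above the minimum at the reactant end of the path, with N7-C4 at 1.42 Å (bond order 1.04), N7-C6 at 2.58 Å (0.01).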